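`c1coc([C:4](=[O:5])[SiH3:1])n1>>c1coc([C:4][O:5][SiH3:1])n1`

`Clc1ccc([C:4](=[O:5])[SiH3:1])cc1>>Clc1ccc([C:4][O:5][SiH3:1])cc1`

One class holds both reactions shown: taken from left to right as drawn, either one is a 1,2-shift of silicon from carbon to oxygen in an acylsilane.

The single change between the two structures is the group on C4: the oxazol-2-yl member carries an oxazol-2-yl ring there, the 4-chlorophenyl member a 4-chlorophenyl ring. On the left-hand side of each reaction stands one acylsilane, in which C4 is bonded to that ring, doubly to O5, and to Si1, the silicon of a silyl group. On the right-hand side stands one molecule of the same atoms, in which Si1 is bonded to O5, O5 to C4, and C4 to the ring, with no third neighbour at C4. In both members, the right-hand side has the new bond Si1-O5, and the bond Si1-C4 is lost. C4-O5 drops to a single bond. On each side, the changed group is attached directly to C4, an atom whose bonds change. In the oxazol-2-yl member, the ring carbon attached to C4 stands between the ring's oxygen and nitrogen. In the 4-chlorophenyl member, the chlorine stands further off, at the ring position opposite the carbon attached to C4.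

The structures of reactants and products were optimised once, at B3LYP-D3(BJ)/def2-SVP, and their harmonic frequencies come from that level too; neither the level nor the medium changes: each number is a reaction energy at B3LYP-D3(BJ)/def2-SVP in the gas phase; which member has the lower, that is the more negative, reaction energy is said only for differences above 1.0 kcal/mol; one definition serves both members: right-hand side less left-hand side, taken between the reactant and the product, each at its lowest located minimum; the conditions behind a free energy are an ideal gas at 1 atm for each molecule, and 298.15 K.

Taken in electronic energy, the reaction energy is 34.6 kcal/mol in the oxazol-2-yl member's case and 32.4 kcal/mol in the 4-chlorophenyl member's; the 4-chlorophenyl member's reaction energy is the lower of the two, by 2.2 kcal/mol.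

The reaction energies in free energy are 34.0 kcal/mol (the oxazol-2-yl member) and 32.4 kcal/mol (the 4-chlorophenyl member): the 4-chlorophenyl member is lower in reaction energy by 1.6 kcal/mol.

Run the 4-chlorophenyl member's reaction forwards and the oxazol-2-yl member's backwards, on paper: the energy of that exchange is the 4-chlorophenyl member's reaction energy less the oxazol-2-yl member's.

The step from electronic energy to free energy changes the reaction energy of the oxazol-2-yl member by -0.6 kcal/mol and that of the 4-chlorophenyl member by 0.0 kcal/mol; the difference between the two changes by 0.6 kcal/mol, from -2.2 kcal/mol to -1.6 kcal/mol.

In this class, where 98 pairs of 80 reactions are counted, a pair's difference changes by a median of 0.4 kcal/mol, against 0.8 kcal/mol for a reaction energy alone, both as sizes; in eight pairs out of ten the change is 0.6 kcal/mol or less; ranking is possible in electronic energy for 47 pairs: in free energy the ranking comes out the same in 41, opposite in none, too close to call in 6; this pair was itself counted.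

Given a further pair from this class, carry the difference in electronic energy over unchanged; eight times out of ten the difference in free energy lies within 0.6 kcal/mol of that; the lower member stays the lower in 41 of 47 pairs that can be ranked; the 0.4 kcal/mol of a difference compares with 0.8 kcal/mol for a reaction energy on its own: at least double; agreement between the two settings is counted; the accuracy of the harmonic treatment is a separate matter.

Carried over unchanged, this pair's difference would be off by 0.6 kcal/mol, within the 0.6 kcal/mol allowed; the ranking is the same both times: the 4-chlorophenyl member lies lower in electronic energy and in free energy.

How often such an estimate holds was counted on some computed cases of the class; for further cases it may hold less often.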